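In `C[C:8]#[N+:2][N-:5][C:10](c1ccccc1F)=[C:3](C)[CH3:9]>>C/[CH:8]=[N:2]/[N:5]=[C:10](/c1ccccc1F)[C:3](C)=[CH2:9]`, the bonds to be made and broken are H9-C8, which forms, and H9-C9, which breaks. The step drawn here, read from left to right, is a [1,6] shift of hydrogen from a methyl group, cis to the dipole on the far carbon of the vinyl group, to the nitrile carbon of an N-vinyl nitrile imine, giving an azine. This shift is one of two rival steps of this nitrile imine, and this calculation does not show it to beat the other, ring closure to a 4H-pyrazole.

The reactant is an open-chain nitrile imine, drawn with a formal positive charge on N2 and a formal negative charge on N5. Its vinyl group is the C3-C10 double bond, attached to N5 through C10. C9 is a methyl carbon on C3, and H9 is one of its three hydrogens. C3 carries a second methyl group, C10 an ortho-fluorophenyl group, and C8 a methyl group of its own. The product is an azine that carries no formal charge, and its two carbon-nitrogen double bonds are N2-C8 and C10-N5. From C9 through C3, C10, N5 and N2 to C8, the drawn chain runs over six atoms. C8 bears no hydrogen in the reactant, and C9 bears three; in the product, C8 bears the former H9 and C9 bears two, as a methylene end. C9-C3 rises to a double bond, and C3-C10 drops to a single bond. C10-N5 rises to a double bond, and N2-C8 drops from a triple bond to a double bond. On the product side, the new alkene stands on C10, on the same carbon as the ortho-fluorophenyl group.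

In this class one molecule becomes another; energies, geometries and harmonic frequencies alike come from B3LYP-D3(BJ)/def2-SVP, gas phase; for both reaction energies the reactant side's energy is taken off the product side's: a difference between the reactant and the product, each at its lowest located minimum. The correction of this step is +0.4 kcal/mol: its reaction energy is -18.8 kcal/mol in electronic energy and -18.4 kcal/mol with zero-point energy. The correction is a change in zero-point energy, the energy that every vibration keeps even at absolute zero: no molecule is gained or lost here, so the correction reflects stiffer or softer vibrations, not more or fewer of them. Over 17,607 computed steps of every class in which one molecule becomes another (up to 26 non-hydrogen atoms), the corrections have their median at 0.0 kcal/mol; -0.9 kcal/mol to +1.9 kcal/mol holds four in five; where no class is known, the rule by the count of molecules adds nothing to the electronic reaction energy; keep a margin of 1.9 kcal/mol. Within the class, over 99 counted steps, the correction has its median at +0.7 kcal/mol; +0.3 kcal/mol to +1.0 kcal/mol holds four of five; the step told here stands inside that range. The class's own rule puts the reaction energy with zero-point energy of a further step of the class at its electronic reaction energy plus 0.7 kcal/mol, margin 0.4 kcal/mol, and at least four in five of the counted corrections lie that near the median; the two margins come from how far the corrections scatter; the error of the level itself is in neither; this class's margin exceeds half of its median correction (0.4 kcal/mol against 0.7 kcal/mol): four in five counted steps are corrected the same way, by anything from +0.3 kcal/mol to +1.0 kcal/mol, so the class's rule gives the sign rather than the amount. Here the rule by the count of molecules leaves -18.8 kcal/mol as it stands, and the calculation gives -18.4 kcal/mol: a gap of 0.4 kcal/mol, inside that rule's margin of 1.9 kcal/mol. With the class's median instead, -18.8 kcal/mol plus 0.7 kcal/mol makes -18.1 kcal/mol, 0.3 kcal/mol away from the computed -18.4 kcal/mol, inside the class's margin of 0.4 kcal/mol; here the class's rule comes nearer.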